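The forecaster thought first of a cycloaddition in which a four-carbon chain with alternating double bonds adds across the alkene of an amide. The whole change, with the labels on the reacting atoms, is `F/[CH:9]=[CH:2]/[CH:8]=[CH2:1].CNC(=O)[CH:5]=[CH2:7]>>CNC(=O)[C@H:5]1[C@H:9](F)[CH:2]=[CH:8][CH2:1][CH2:7]1`. For the naming of the two molecules, partner A is `[CH2:1]=[CH:8]/[CH:2]=[CH:9]/F`, which bears C1, C2, C8 and C9, and partner B is `[CH2:7]=[CH:5]C(=O)NC`, which bears C5 and C7. As drawn, the fluorine stands on C9 and the amide group on C5, while C1 and C7 are methylene ends. C1-C7 forms and C9-C5 forms, so a ring of six carbons closes in the product.

What would the two new bonds look like at the saddle point? The forecaster reasoned that the amide group should pull down the empty orbital of the alkene, so that the filled orbital of the fluorinated chain would meet it. It reasoned that the weight of these orbitals should lie on the two unsubstituted ends. The contact between those ends was therefore expected to be the tighter one, and the contact between the two substituted carbons was expected to stay longer. The forecaster argued that the nearness of fluorine and amide group would push the two lengths further apart.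

How high would the climb be? The forecaster judged the amide-bearing alkene to be a middling partner for such an addition. It reasoned that the exo approach should cost somewhat above the best approach open to this pair. The barrier was expected in the upper part of the usual range for additions of this kind.

Where on the path would the saddle point lie? The forecaster pictured long forming bonds beside a chain that would already have begun to even out its alternation. From these two signs the transition state was expected to be central.

Now the geometry of the optimised saddle point, in which the reacting atoms form a ring of six atoms, the approach is exo and the amide carbonyl group is s-cis to the reacting C5-C7 double bond. The bond between the methylene ends comes out as C1-C7 measuring 2.12 Å at the transition state. On that distance, the forecast of 2.15 Å for C1-C7 was 0.03 Å too long, which counts as a hit.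

The other new bond joins the carbon with the fluorine to the carbon with the amide group. The calculation finds C9-C5 measuring 2.42 Å. The forecast of 2.45 Å for C9-C5 was 0.03 Å too long, which counts as a hit. At the far side the structure has C1-C7 measuring 1.54 Å at the product end of the path and C9-C5 measuring 1.55 Å.

What does bringing the two molecules into this shape cost? A word on conventions comes before any energy: the level is ωB97M-V/def2-TZVP//B3LYP-D3(BJ)/def2-SVP in the gas phase and the energies are given in electronic energy, unless something else is named; a barrier is counted from the separated molecules. Split into its parts, the 17.9 kcal/mol of electronic energy to distort partner A, the 8.4 kcal/mol of electronic energy to distort partner B and the electronic interaction energy of -17.3 kcal/mol between them add up to the barrier of 9.0 kcal/mol in electronic energy above the separated molecules at B3LYP-D3(BJ)/def2-SVP in the gas phase.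

How high is the barrier when the same geometries are taken through several levels of theory? Here on the geometries optimised at B3LYP-D3(BJ)/def2-SVP, the saddle point's and those of the minima on both sides, the barrier in electronic energy above the separated molecules in the gas phase comes to 9.0 kcal/mol at B3LYP-D3(BJ)/def2-SVP, 8.6 kcal/mol at B3LYP-D3(BJ)/6-31G(d), 13.4 kcal/mol at B3LYP-D3(BJ)/def2-TZVP, 7.3 kcal/mol at PBE0-D3(BJ)/def2-SVP and 15.9 kcal/mol at ωB97M-V/def2-TZVP. Concerning the height, the blind forecast of 20.0 kcal/mol for the barrier in electronic energy above the separated molecules at ωB97M-V/def2-TZVP//B3LYP-D3(BJ)/def2-SVP in the gas phase was 4.1 kcal/mol too high. The ring itself is reached with a reaction energy in electronic energy between the separate, relaxed molecules of the two sides at ωB97M-V/def2-TZVP//B3LYP-D3(BJ)/def2-SVP in the gas phase that comes to -49.5 kcal/mol.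

How far have the bonds come at the saddle point? Two terms need fixing: by bond order is meant the Wiberg bond order in the IAO basis, by charge the IAO charge, at B3LYP-D3(BJ)/def2-SVP. Taken one by one, C1-C7 has covered 42% of the way to its product bond order at the transition state, and C9-C5 has covered 27% of the way to its product bond order. Within the carbon chain of partner A the calculation shows C8-C2 with a bond order of 1.36, C1-C8 with a bond order of 1.48 and C2-C9 with a bond order of 1.51. For the pair of new bonds, the two forming bonds have made 34% of their change in bond order on average. As to the place of the saddle point on the path, the blind forecast that the transition state would be central does not hold: the transition state is early.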